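Notes to self on the fluoride and bromide swap, starting at the reactant end, where every bond is still as drawn. The two partners are the bare anion `[F-:7]` and the bromoether `COC[CH2:9][Br:4]`. In the bromoether a methoxy group is joined to a methylene carbon, and that carbon is joined to C9, the methylene end that carries Br4. The products are `COC[CH2:9][F:7]` and `[Br-:4]`. Reading the two sides against each other, the ether part of the chain is the same on both. Only two bonds are involved: F7-C9 forms and C9-Br4 breaks. The negative formal charge starts on F7 and ends on Br4. C9 keeps its two hydrogens and its carbon neighbour throughout.

Questions to carry along the path. Is there one stage or several between the two ends? Where does the transition state lie on the stretch in which the two bonds change? How high is the climb? What do the two bonds look like near the start of that stretch, and what do they look like on the product side?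

Conventions, written down once so I do not have to look them up again: the bond orders are of Wiberg's kind, in the IAO basis and the charges are IAO charges. For the energies, barriers are counted from the complex of the two partners; the geometries were optimised in that medium too; unless something else is named they are given in electronic energy, in a conductor-like polarizable continuum model of acetonitrile, at B3LYP-D3(BJ)/ma-def2-SVP (with p functions on hydrogen).

Shape of the path: the path has a single stage. No intermediate needs drawing between the two ends, then.

Now walk it. Near the start of the stretch the things to look at are the distance from F7 to C9 and the state of the bond from C9 to Br4. In the calculation, 4% into the stretch of the path in which the bonds change, the electronic energy at B3LYP-D3(BJ)/ma-def2-SVP (with p functions on hydrogen) in a conductor-like polarizable continuum model of acetonitrile stands at 5.3 kcal/mol above the complex of the two partners; F7-C9 is 2.54 Å long (bond order 0.04), C9-Br4 is 2.10 Å long (0.87).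

Next stop is the top of the profile. For its location, the transition state comes at 44% of the stretch of the path in which the bonds change. By the calculation's own classification, judged by how far the bond changes have come, the transition state is early. The climb itself comes out as a barrier in electronic energy above the complex of the two partners at B3LYP-D3(BJ)/ma-def2-SVP (with p functions on hydrogen) in a conductor-like polarizable continuum model of acetonitrile that comes to 12.6 kcal/mol. A single-point energy on the same geometries gives a barrier in electronic energy above the complex of the two partners at ωB97M-V/def2-TZVP//B3LYP-D3(BJ)/ma-def2-SVP (with p functions on hydrogen) in a conductor-like polarizable continuum model of acetonitrile that comes to 11.4 kcal/mol.

How do the two bonds progress, each taken by itself? For the new bond, F7-C9 is half changed at 59% of the stretch of the path in which the bonds change. For the bond to bromine, C9-Br4 is half changed at 47% of that stretch.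

Last thing to check is the product side of the path. The same two distances and bond orders are worth writing down there, along with the energy relative to the starting complex. On that side, 75% into the stretch of the path in which the bonds change, the electronic energy at B3LYP-D3(BJ)/ma-def2-SVP (with p functions on hydrogen) in a conductor-like polarizable continuum model of acetonitrile stands at 3.0 kcal/mol above the complex of the two partners; F7-C9 is 1.74 Å long (bond order 0.60), C9-Br4 is 2.72 Å long (0.16).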